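Which molecules stand on each side of the step `C[N+:8](C)([CH2-:2])[CH2:6][C@@H:4](C)C1CC1>>C[N:8](C)[CH3:2].C[C:4](C1CC1)=[CH2:6]`, and which bonds are new and which are gone on the product side?

The left side is the single molecule `[CH2-:2][N+:8](C)(C)[CH2:6][C@@H:4](C)C1CC1`. Its nitrogen N8 has a formal positive charge and bears two methyl groups, the methylene carbon C2 with a formal negative charge, and the methylene carbon C6. C6 is joined to C4, a stereocentre that bears a methyl group, a cyclopropyl group and the hydrogen H4.

As drawn, from left to right, this step is an alpha',beta elimination of a free ammonium ylide over five centres, the ylide carbon taking the beta hydrogen, giving an alkene and a tertiary amine.

The right side holds two neutral molecules. The amine `C[N:8](C)[CH3:2]` is trimethylamine, in which C2 is now a methyl carbon carrying the former H4 and N8 is a neutral tertiary nitrogen. The alkene `[CH2:6]=[C:4](C)C1CC1` has C6 as its methylene end and C4 as its inner alkene carbon, which is no longer a stereocentre.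

One bond is new on the product side: H4-C2 forms. Two bonds are gone: H4-C4 breaks and C6-N8 breaks. C4-C6 rises to a double bond. The formal charges on C2 and N8 are absent from both products.

For both reaction energies the reactant side's energy is taken off the product side's: a difference between the separate, relaxed molecules of the two sides; the class is one in which one molecule becomes two; the level is B3LYP-D3(BJ)/def2-SVP in the gas phase, for geometries and harmonic frequencies too; for the free energies every species is an ideal gas at 1 atm and 298.15 K; the entropy term is minus the temperature times the change of entropy, product side less reactant side, a plus sign for entropy lost. This step's reaction energy is -43.2 kcal/mol in electronic energy and -58.9 kcal/mol in free energy: a correction of -15.7 kcal/mol. The entropy term alone comes to -13.4 kcal/mol: two molecules move and turn freely where one did, and what was vibration is now free motion; what is left of the correction, -2.3 kcal/mol, is zero-point energy and thermal enthalpy. Across all classes, over 8,900 computed steps in which one molecule becomes two (none larger than 27 non-hydrogen atoms), the median correction is -15.2 kcal/mol, four in five from -17.1 kcal/mol to -13.4 kcal/mol; where no class is known, the rule by the count of molecules serves: take 15.2 kcal/mol off the electronic reaction energy and keep a margin of 1.9 kcal/mol. The margin is too narrow for some kinds of splitting, though, which take off about 18 kcal/mol. The 35 steps counted for this class have their median correction at -14.8 kcal/mol, and four in five of the corrections lie between -15.4 kcal/mol and -14.6 kcal/mol; this step lies under that range. On a further step of the class the estimate of the reaction energy in free energy is its electronic reaction energy less 14.8 kcal/mol, with a margin of 0.6 kcal/mol, which is that range's greatest distance from the median and holds at least four in five of the counted corrections; it is the correction's spread that the margin measures: how accurate the reaction energy is at this level is another matter. The rule by the count of molecules, worked on this step, gives -58.4 kcal/mol where the calculation has -58.9 kcal/mol: 0.5 kcal/mol apart, inside that rule's margin of 1.9 kcal/mol. The class's rule yields -43.2 kcal/mol less 14.8 kcal/mol, that is -58.0 kcal/mol, and leaves 0.9 kcal/mol to the computed -58.9 kcal/mol: outside the class's margin of 0.6 kcal/mol; here the rule by the count of molecules comes nearer.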